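The first reactant, `CN(C)C(=O)[CH:3]=[N+:7]=[N-:8]`, carries a dimethylamide group on the carbonyl carbon next to C3. C3 itself bears one hydrogen and is drawn with a double bond to N7, which has a formal positive charge. N7 is in turn drawn with a double bond to the terminal N8, which has a formal negative charge. The second reactant, `C/[CH:1]=[CH:6]/C=O`, is an alkene with a methyl group on C1 and an aldehyde group on C6, the two groups standing trans across the double bond. In the product, `CN(C)C(=O)[C@H:3]1[N:7]=[N:8][C@@H:6](C=O)[C@@H:1]1C`, these atoms are joined in a ring of five members in which C3 keeps its amide carbonyl, C1 its methyl group and C6 its aldehyde group.

Reading the drawn structures side by side gives the list of changes. C3-C1 forms and N8-C6 forms. C3-N7 drops to a single bond, and C1-C6 drops to a single bond. One of the new bonds joins two carbon atoms, the other joins a nitrogen atom to a carbon atom, and the groups on the two ends of each partner differ.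

Several things are left open by the drawings. How high is the barrier? Where along the path does the transition state lie? Do the two new bonds close at the same pace, or does one of them run behind the other? These are questions about energies and about the progress of bonds, and both need a convention. For the energies, the level is B3LYP-D3(BJ)/def2-SVP in the gas phase and the energies are given in electronic energy, unless something else is named; a barrier is counted from the complex of the two partners. For the bonds, by bond order is meant the Wiberg bond order in the IAO basis.

The reacting atoms form a ring of five atoms at the transition state, and its position is the thing to settle at the outset: the transition state lies at 37% of the stretch of the path in which the bonds change. The climb to it comes out as a 16.8 kcal/mol barrier in electronic energy above the complex of the two partners at B3LYP-D3(BJ)/def2-SVP in the gas phase. A second functional on the same geometry gives an 18.9 kcal/mol barrier in electronic energy above the complex of the two partners at ωB97M-V/def2-TZVP//B3LYP-D3(BJ)/def2-SVP in the gas phase.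

Beyond the saddle point the two contacts to watch are the one between C3 and C1 and the one between N8 and C6, each with its length and its bond order. In the optimised path, 50% into the stretch of the path in which the bonds change, the electronic energy at B3LYP-D3(BJ)/def2-SVP in the gas phase stands at 13.7 kcal/mol above the complex of the two partners; C3-C1 is 1.86 Å long (bond order 0.68), N8-C6 is 2.35 Å long (0.36).

What remains is to see where the same two contacts stand close to the product end of the stretch, and where the energy has arrived by then. There, 98% into that stretch the energy stands at -9.1 kcal/mol; C3-C1 is 1.56 Å long (bond order 0.94), N8-C6 is 1.64 Å long (0.86).

The question of sequence can now be taken up, and the computed bond orders settle it: along the path N8-C6 lags behind C3-C1.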